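How long is the forming carbon-carbon bond at the saddle point, and how high is the barrier to making it?

The reaction as drawn: `n1cc(ccc1OCc1cccc(c1)-c1c(C)cccc1C)C[CH:9]OC.C([CH:4]=[CH2:6])(OC)=O>>[CH2:6]([CH:4]C(OC)=O)[C@@H:9](Cc1cnc(OCc2cccc(c2)-c2c(C)cccc2C)cc1)OC`.

In kind, the step is an attack of a carbon radical on an alkene that bears an acceptor group.

On the substrate, C9 is the carbon with one hydrogen and an open valence. It carries the methoxy group and a methylene that links it to the six-membered ring containing nitrogen. The rest of the molecule, a benzylic ether with a dimethylphenyl group on its ring, hangs on that ring through oxygen and holds no reacting atom. On the methyl acrylate, C6 is the unsubstituted methylene end of the double bond, and C4 next to it carries the ester group.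

One bond forms, C9-C6, and none breaks as drawn. C6-C4 turns into a single bond. In the product, C4 holds one hydrogen, the ester group and an open valence, and C9 has four different groups on it.

Two geometry questions, then. How long is C9-C6 at the transition state? How far has C6-C4 stretched there?

The computation gives C9-C6 at 2.36 Å at the saddle, alongside C6-C4 measuring 1.35 Å at the saddle point. Set beside these: C9-C6 measuring 1.54 Å at the product end of the path, C6-C4 measuring 1.33 Å at the start of the path and C6-C4 measuring 1.48 Å at the path's product end.

Now the energies. For these, counting starts at the complex of both partners, with gas-phase free energy (low modes treated after Grimme, at 298 K and 1 atm). Behind both geometries and energies stands a neural network potential named OrbMol v2.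

How high is the climb? The step faces a barrier that comes to 9.3 kcal/mol. The start is one located arrangement of the partners, in one conformer, which need not be the lowest.

And where does it finish? The calculation puts it at a reaction energy that comes to -16.2 kcal/mol from one end of the path to the other. The potential imitates ωB97M-V in def2-TZVPD.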